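In `CC(C)(C)[CH:1]=[C:4]=O.CC(C)=[C:8]=[O:6]>>CC(C)=[C:8]1[C@@H:1](C(C)(C)C)[C:4](=O)[O:6]1`, a tert-butyl group sits directly on C1, and two methyl groups sit on the unlabelled carbon next to C8. C1 also bears a hydrogen, and its double-bonded neighbour C4 carries the terminal oxygen of that ketene, `CC(C)(C)C=C=O`. The partner, `CC(C)=[C:8]=[O:6]`, is a ketene as well: C8 stands between the dimethyl-bearing carbon and O6, with a double bond on each side. Each reactant is thus an open chain of three atoms joined by two adjacent double bonds, and neither bears a formal charge.

The product, `CC(C)=[C:8]1[O:6][C:4](=O)[C@@H:1]1C(C)(C)C`, holds one ring of four atoms: three carbons and one oxygen. Reading round that ring in the drawing, C1 is bonded to C8 and C4, and O6 is bonded to C4 and C8. C4 keeps its own oxygen as a carbonyl group, so the ring is a lactone. C8 keeps its double bond to the dimethyl-bearing carbon, which now stands outside the ring. C1 keeps the tert-butyl group and its hydrogen and is the one stereocentre of the product, drawn with a defined configuration.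

Each ketene gives up one of its double bonds: the one between C1 and C4 in the tert-butyl ketene, and the one between C8 and O6 in the dimethyl ketene. Two bonds form, each linking one partner to the other, and both belong to the same ring. The drawing settles which atoms end up bonded; it leaves open how the path runs between complex and product, and how high its pass lies. That height is the question left for the calculation.

Energies are electronic, at B3LYP-D3(BJ)/def2-SVP; the barrier is counted from the complex of the two partners; each number in a solvent rests on single points at the gas-phase geometries and is set against the gas phase; 0.5 kcal/mol or less counts as about the same. The calculation finds a barrier of 28.2 kcal/mol in the gas phase for the joining of the two ketenes. The conductor-like model lowers the barrier by 1.5 kcal/mol in acetonitrile and lowers it by 0.8 kcal/mol in toluene. SMD lowers the barrier by 1.7 kcal/mol in acetonitrile and lowers it by 0.7 kcal/mol in toluene. For each solvent the two continuum models, the conductor-like one and SMD, give barriers within 0.5 kcal/mol of each other. The charges are IAO charges. The labelled atoms are C1, the carbon bearing the tert-butyl group, and C4, the carbonyl carbon beside it, in one ketene, and C8, the central carbon, and O6, its oxygen, in the dimethyl ketene; C1-C8 forms, C4-O6 forms, C1-C4 drops to a single bond and C8-O6 drops to a single bond. Signs aside, the labelled atoms bear about as much charge at the transition state as at the reactant end of the path. Take 100 steps computed alike whose labelled atoms bear about as much charge, signs aside, at the transition state: acetonitrile in the conductor-like model lowers the barrier in 51 of them, leaves it about the same in 33 and raises it in 16; this step is among the 51 with the lower barrier; in SMD acetonitrile lowers this step's barrier.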